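`C[Si](C)(C)C[N:4]=[N+:6]=[N-:5].N#C[C:2]#[C:7]C#N>>C[Si](C)(C)C[n:4]1[n:6][n:5][c:7](C#N)[c:2]1C#N`

`CC[N:4]=[N+:6]=[N-:5].N#C[C:2]#[C:7]C#N>>CC[n:4]1[n:6][n:5][c:7](C#N)[c:2]1C#N`

Taken from left to right as drawn, each of the two reactions is a 1,3-dipolar cycloaddition of an azide to an alkyne.

The (trimethylsilyl)methyl member and the ethyl member share one alkyne and one set of new bonds. On each left-hand side, that alkyne stands beside an organic azide, a chain of three nitrogen atoms: N4 carries the substituent, N6 is the central atom with a positive formal charge, and N5 is the terminal atom with a negative formal charge. In the alkyne, C2 and C7 are joined by a triple bond, and each bears a cyano group. On each right-hand side stands a single molecule, a triazole whose ring of five atoms runs N4, N6, N5, C7, C2. The right-hand side has two bonds that the left-hand side lacks: N4-C2 and N5-C7. Gone are the triple bond between C2 and C7, which is now drawn as a ring bond, and the formal charges on N6 and N5. The one group that is changed is the substituent on N4: (trimethylsilyl)methyl in the (trimethylsilyl)methyl member, ethyl in the ethyl member. On both sides of each reaction it sits directly on N4, an atom whose bonds change. On the right-hand side, N4 is the ring atom bonded to C2.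

One definition serves both members: right-hand side less left-hand side, taken between the separate, relaxed molecules of the two sides; the structures of reactants and products were optimised once, at B3LYP-D3(BJ)/def2-SVP, and both levels use them; what is compared throughout is the electronic reaction energy in the gas phase; a difference of 1.0 kcal/mol or less is too close to call; above that, the lower reaction energy is the more negative or less positive one.

At M06-2X/def2-TZVP, -75.4 kcal/mol is computed as the reaction energy of the (trimethylsilyl)methyl member, -72.9 kcal/mol as that of the ethyl member; the difference comes to 2.5 kcal/mol, and the lower value belongs to the (trimethylsilyl)methyl member.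

The (trimethylsilyl)methyl member's reaction energy at ωB97M-V/def2-TZVP amounts to -79.8 kcal/mol, the ethyl member's to -77.2 kcal/mol; the difference comes to 2.6 kcal/mol, and the lower value belongs to the (trimethylsilyl)methyl member.

The difference, the ethyl member's reaction energy less the (trimethylsilyl)methyl member's, is itself a reaction energy: that of a formal exchange, the ethyl member's reaction run forwards and the (trimethylsilyl)methyl member's run backwards.

The step from M06-2X/def2-TZVP to ωB97M-V/def2-TZVP changes the reaction energy of the (trimethylsilyl)methyl member by -4.4 kcal/mol and that of the ethyl member by -4.3 kcal/mol; the difference between the two changes by 0.1 kcal/mol, from +2.5 kcal/mol to +2.6 kcal/mol.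

For 697 counted pairs from 504 reactions of the class, signs aside, the median is 3.5 kcal/mol for a reaction energy's shift and 0.2 kcal/mol for a difference's change, and 0.4 kcal/mol bounds the change in eight pairs out of ten; ranking is possible at M06-2X/def2-TZVP for 469 pairs: at ωB97M-V/def2-TZVP the ranking comes out the same in 432, opposite in none, too close to call in 37; this pair is one of the pairs counted for the class.

For a pair of the class that was not counted, the difference at ωB97M-V/def2-TZVP can be put equal to the one at M06-2X/def2-TZVP, a rule that is off by 0.4 kcal/mol or less eight times out of ten; of the 469 ranked pairs the ranking survives in 432; a difference changes by 0.2 kcal/mol in the median, a reaction energy on its own shifts by 3.5 kcal/mol: at least twice as much; what is measured is the change of level, not the error of either level.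

Held against that rule, this pair's difference changes by 0.1 kcal/mol, within the rule's 0.4 kcal/mol; the ranking is the same both times: the (trimethylsilyl)methyl member lies lower at M06-2X/def2-TZVP and at ωB97M-V/def2-TZVP.

How often such an estimate holds was counted on some computed cases of the class; for further cases it may hold less often.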